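For the rearrangement of `C=COC/C=C/OC(C)=O` into `C=C[C@@H](CC=O)OC(C)=O`, which of the two shapes of the cyclic transition state, chair or boat, has the lower barrier, and in what do the two transition states differ?

Start from the labelled reactant, `CC(=O)O/[CH:5]=[CH:3]/[CH2:4][O:1][CH:7]=[CH2:9]`. O1 bridges two carbons: C4, a methylene group, and C7, which carries a double bond to C9, a methylene end. C9 bears hydrogens and no other group. C4 is joined to C3, and C3 carries a double bond to C5. C5 bears one hydrogen and the ester group, attached through its oxygen. The atoms C9, C7, O1, C4, C3 and C5 are the six reacting atoms, and they form the ring at the transition state.

The whole change is written `CC(=O)O/[CH:5]=[CH:3]/[CH2:4][O:1][CH:7]=[CH2:9]>>CC(=O)O[C@H:5]([CH2:9][CH:7]=[O:1])[CH:3]=[CH2:4]`. C9-C5 forms and O1-C4 breaks. C7-O1 rises to a double bond and C4-C3 rises to a double bond, while C9-C7 drops to a single bond and C3-C5 drops to a single bond. In the product C5 carries the ester group, a chain through C9 that ends in an aldehyde at C7, and a vinyl group made of C3 and C4.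

Both paths break and make the same bonds and end in the same product. They differ in name: in one the ring of reacting atoms has the chair shape, in the other the boat shape.

From the structures one would expect the chair to keep the two partial bonds staggered. The forecaster reasoned that the boat would bring the breaking and forming bonds into an eclipsed alignment and would push the two allylic fragments toward one another. The forecaster judged that nothing in this open chain would rescue the boat. The forecaster assumed that the ester group on C5 would cause the chair no trouble. The ester group was thought to act on both shapes alike, and it should leave their order unchanged. The forecaster expected that the chair path would have the lower barrier, and it guessed a clear gap between the two.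

For the energies, the level is ωB97M-V/def2-TZVP//B3LYP-D3(BJ)/def2-SVP in the gas phase and the energies are given in electronic energy, unless something else is named; a barrier is counted from the reactant at its lowest located minimum. On the order of the two paths, the blind forecast that the chair path would have the lower barrier holds: the barrier in electronic energy above the reactant at its lowest located minimum at ωB97M-V/def2-TZVP//B3LYP-D3(BJ)/def2-SVP in the gas phase on the boat path, 36.6 kcal/mol, is higher than that on the chair path, 32.7 kcal/mol. The blind forecast of 5.0 kcal/mol for the gap by which the chair path would lie below the other, both barriers taken in electronic energy above the reactant at its lowest located minimum at ωB97M-V/def2-TZVP//B3LYP-D3(BJ)/def2-SVP in the gas phase, came out 1.1 kcal/mol too large, which counts as a hit. In the calculation, the barrier in electronic energy above the reactant at its lowest located minimum at ωB97M-V/def2-TZVP//B3LYP-D3(BJ)/def2-SVP in the gas phase of the chair path lies 3.9 kcal/mol below that of the boat path, and the chair path is favoured over the boat path, of the paths computed. Between the two ends of the reaction, the reaction energy in electronic energy between the separate, relaxed molecules of the two sides at ωB97M-V/def2-TZVP//B3LYP-D3(BJ)/def2-SVP in the gas phase on the boat path, -16.8 kcal/mol, and that on the chair path, -16.8 kcal/mol, are about the same. For comparison, the barrier in electronic energy above the reactant at its lowest located minimum at B3LYP-D3(BJ)/def2-SVP in the gas phase on the boat path, 30.1 kcal/mol, is higher than that on the chair path, 27.0 kcal/mol.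

What separates the two transition states? The place to look is the pair of bonds that are made and broken. On the chair path the saddle point shows 2.35 Å for C9-C5 and 1.97 Å for O1-C4 at the chair transition state. On the boat path the saddle point shows 2.42 Å for C9-C5 and 2.03 Å for O1-C4 at the boat transition state.

To follow the progress of these bonds, note that the bond orders are of Wiberg's kind, in the IAO basis, at B3LYP-D3(BJ)/def2-SVP. On the chair path, C9-C5 has made 31% of its change in bond order at the chair transition state, and O1-C4 has made 58% of its change in bond order. At the chair transition state, C9-C5 is less advanced than O1-C4. On the boat path, C9-C5 has made 29% of its change in bond order at the boat transition state, and O1-C4 has made 63% of its change in bond order. At the boat transition state, O1-C4 is further along than C9-C5. As for the place of the saddle point along the path, the transition state is central in both paths.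

Set side by side, the share of its change in bond order that C9-C5 has made at the boat transition state, 29%, and that at the chair transition state, 31%, are about the same. For the breaking bond, O1-C4 at the boat transition state, 2.03 Å, is longer than that bond at the chair transition state, 1.97 Å. For the forming bond, C9-C5 at the boat transition state, 2.42 Å, is longer than that bond at the chair transition state, 2.35 Å.

Does the barrier go along with the C9-C5 distance at the transition state?

In this pair the lower barrier in electronic energy above the reactant at its lowest located minimum at ωB97M-V/def2-TZVP//B3LYP-D3(BJ)/def2-SVP in the gas phase goes with the shorter C9-C5 distance at the transition state.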